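The reaction as drawn is `COc1ccc([C@](c2ccc(C(F)(F)F)cc2)(c2ccccn2)[OH:2])cc1.CC(C)[C:9](=O)[n+:7]1ccc(N2CCCC2)cc1.CC(C)C(=O)[O-:4]>>COc1ccc([C@](c2ccc(C(F)(F)F)cc2)(c2ccccn2)[O:2][C:9](=O)C(C)C)cc1.CC(C)C(=O)[OH:4].c1c[n:7]ccc1N1CCCC1`. The substrate is a tertiary alcohol. Its carbon bears O2, which carries H2, and also a methoxy-substituted phenyl ring, a trifluoromethyl-substituted phenyl ring and a pyridine ring joined through the carbon next to its nitrogen. In the isobutyryl pyrrolidinopyridinium, the acyl carbon C9 is bonded to the ring nitrogen N7, which bears the formal positive charge, and a pyrrolidine ring stands opposite N7 on the pyridine ring. The isobutyrate bears the formal negative charge, and O4 is its labelled oxygen. On the right of the arrow stand the ester, isobutyric acid and the neutral pyridine. O2-C9 forms and H2-O4 forms, while C9-N7 breaks and O2-H2 breaks.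

What happens here is an acyl transfer from an acyl pyridinium ion to an alcohol, with a carboxylate taking the proton.

The forecaster was shown the structures, the bonds that change, the method and what was asked, but no number. The forecaster expected the reactants in the gas phase to form a tight, well-stabilised ion pair. It reasoned that the carboxylate would stay close to the cation and that the charges would be neutralised overall, so the intrinsic barrier should be moderate. The forecaster thought that the three aryl-type substituents would impede the approach to C9. The isopropyl group of the acyl unit was thought to add further hindrance. The electron-poor trifluoromethyl aryl ring should slightly lower the nucleophilicity of O2. The forecaster concluded that the barrier would stand above that of a simple primary alcohol.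

For the proton, the forecaster reasoned that the developing bond between O2 and C9 would sharply acidify the hydroxyl group. The forecaster argued that the carboxylate would be a strong base in the gas phase. It expected H2 to stand slightly closer to O4 than to O2 at the saddle point.

Both geometries and energies were obtained with a neural network potential, OrbMol v2. The potential was built to copy ωB97M-V/def2-TZVPD. Electronic energies were corrected by a small network taught on similar steps at the potential's target DFT level. The zero is the path's first minimum, with gas-phase electronic energy; in that minimum the molecules form one complex.

How high is this step? The calculation arrives at a barrier that comes to 18.8 kcal/mol. The blind guess of 14.0 kcal/mol for the barrier lies 4.8 kcal/mol under the calculated value. Across the step as a whole, the computed energies give a -13.3 kcal/mol reaction energy between the minima at either end, the products staying together as one complex. The start is one located arrangement of the partners, in one conformer, which need not be the lowest.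

The heavy atoms come next. The optimised saddle point shows O2-C9 of length 2.01 Å in the transition structure, and the product has O2-C9 of length 1.35 Å in the path's last minimum. For C9-N7, the reactant shows C9-N7 measuring 1.45 Å at the start of the path, and the saddle point shows C9-N7 measuring 1.53 Å in the transition structure. Bond orders are Wiberg's, taken from GFN2-xTB. On that scale, the saddle point carries an O2-C9 bond order of 0.34 in the transition structure and a C9-N7 bond order of 0.82.

The proton remains. The computed reactant has an O2-H2 distance of 1.01 Å at the path's reactant end, and the saddle point has an O2-H2 separation of 1.54 Å in the transition structure. The guess of 1.28 Å for O2-H2 is 0.26 Å shorter than the calculated value. At that same geometry the calculation assigns an O2-H2 bond order of 0.15. The bond from H2 to the carboxylate oxygen carries an H2-O4 bond order of 0.68. In the product the calculation places an H2-O4 distance of 1.01 Å in the path's last minimum, and at the transition state it places an H2-O4 distance of 1.04 Å in the transition structure. The forecast of 1.15 Å for H2-O4 is 0.11 Å longer than the calculated value. The electronic energies hold no zero-point energy, and a hydrogen moves in this step. A hydrogen bond that is not drawn joins the former H2 to N7 at the end. The path ends with the pyridine off the carbon, and a shallow adduct in between cannot be ruled out at the reference level.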